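`C[B:3](c1ccc(C#N)cc1)[CH2:5][C:1]#[N:6]`

One group changes between the two molecules and nothing else: the group on B3, which is 4-cyanophenyl in one and isopropyl in the other. Each also carries a methyl on B3 and the same cyanomethyl arm, bound to boron through C5. The 4-cyanophenyl member runs `C[B:3](c1ccc(C#N)cc1)[CH2:5][C:1]#[N:6]>>C[B:3](c1ccc(C#N)cc1)[N:6]=[C:1]=[CH2:5]`, and the isopropyl member runs `CC(C)[B:3](C)[CH2:5][C:1]#[N:6]>>CC(C)[B:3](C)[N:6]=[C:1]=[CH2:5]`.

Reading the drawings as a bench chemist reads any shift of a group, boron walks from one end of the arm to the other. B3-C5 breaks and B3-N6 forms, with the nitrile nitrogen N6 taking the place of the carbon C5 on boron. The arm is redrawn along the way: C5-C1 rises to a double bond, and the triple bond C1-N6 appears as a double bond in the product. The varied group sits directly on B3, the atom that gains one bond and loses another.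

That leaves plain questions. What does swapping this one group do to the barrier? What happens to the two bonds at boron at the transition state? And where does each reaction end up?

For the energies, the level is ωB97M-V/def2-TZVP//B3LYP-D3(BJ)/def2-SVP in the gas phase, the energies are given in electronic energy and a barrier is counted from the reactant at its lowest located minimum, unless something else is named. On the barrier itself, going from the isopropyl member to the 4-cyanophenyl member lowers the barrier in electronic energy above the reactant at its lowest located minimum at ωB97M-V/def2-TZVP//B3LYP-D3(BJ)/def2-SVP in the gas phase by 1.9 kcal/mol, from 27.4 kcal/mol to 25.5 kcal/mol.

Now the two transition states, side by side. The group shares its boron with the carbon that departs. The bond to look at next is B3-C5, the one that breaks. In the calculation, B3-C5 at the transition state of the 4-cyanophenyl member, 2.07 Å, is shorter than that bond at the transition state of the isopropyl member, 2.12 Å. Then comes the incoming nitrogen. For both distances at once, the 4-cyanophenyl member has lengths of 1.70 Å for B3-N6 and 2.07 Å for B3-C5 at the transition state of the 4-cyanophenyl member, and the isopropyl member has lengths of 1.69 Å for B3-N6 and 2.12 Å for B3-C5 at the transition state of the isopropyl member.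

How far have the bonds come, and how evenly? For this question, the bond orders are of Wiberg's kind, in the IAO basis, at B3LYP-D3(BJ)/def2-SVP. With that in hand, the two members are about the same in the B3-N6 distance, the mean share of their change in bond order that the two forming and breaking bonds have made and the synchronicity, all at the transition state. As for the place of each saddle point on its path, the transition state is central in both members.

The end of the step comes next: the reaction energy in electronic energy between the reactant and the product, each at its lowest located minimum at ωB97M-V/def2-TZVP//B3LYP-D3(BJ)/def2-SVP in the gas phase for the 4-cyanophenyl member, -1.3 kcal/mol, is lower than that for the isopropyl member, 1.1 kcal/mol.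

Does the gap between the barriers hang on the method used for the energies? With the geometry's own method, the barrier in electronic energy above the reactant at its lowest located minimum at B3LYP-D3(BJ)/def2-SVP in the gas phase for the 4-cyanophenyl member, 26.0 kcal/mol, is lower than that for the isopropyl member, 27.2 kcal/mol.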